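`CC(C)[C:4]#[N+:1][O-:9].C[CH:5]=[S:3]`

I start with the ring of five reacting atoms. C4, N1 and O9 come from `CC(C)[C:4]#[N+:1][O-:9]`. C5 and S3 come from `C[CH:5]=[S:3]` in one member and from `[CH2:5]=[S:3]` in the other. Drawn whole, the methyl member is `CC(C)[C:4]#[N+:1][O-:9].C[CH:5]=[S:3]>>CC(C)[C:4]1=[N:1][O:9][C@@H:5](C)[S:3]1`. The hydrogen member is `CC(C)[C:4]#[N+:1][O-:9].[CH2:5]=[S:3]>>CC(C)[C:4]1=[N:1][O:9][CH2:5][S:3]1`. I read the bonds off these schemes. Two bonds form: C4-S3 and O9-C5. S3-C5 drops to a single bond, and C4-N1 drops from a triple to a double bond. Good, that is the ring.

Now the one change. The group on C5 is a hydrogen in one member and a methyl in the other. Everything else is identical, and `CC(C)[C:4]#[N+:1][O-:9]` is the partner in both. The group sits directly on a reacting atom. C5 keeps its bond to S3 and takes on the new bond to O9. So the change is right at one end of the forming ring, and I can put my questions. What does the swap do to the barrier? Does O9-C5, the bond at the changed carbon, come along differently from C4-S3, the bond at the other end of the ring? Where does each member end?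

I take the barrier at once. Unless something else is named, barriers are counted from the separated molecules and given in electronic energy, in the gas phase, at ωB97M-V/def2-TZVP//B3LYP-D3(BJ)/def2-SVP. With that settled, from the hydrogen member to the methyl member the barrier in electronic energy above the separated molecules at ωB97M-V/def2-TZVP//B3LYP-D3(BJ)/def2-SVP in the gas phase goes up by 1.6 kcal/mol, from -0.1 kcal/mol to 1.5 kcal/mol.

Next, each transition state in turn. To speak of progress I need a measure: the bond orders are of Wiberg's kind, in the IAO basis, at B3LYP-D3(BJ)/def2-SVP. The changed carbon is C5. The bond to ask about is O9-C5, and I set it against C4-S3. I begin with a plain hydrogen on C5. O9-C5 and C4-S3 are about equally far along at the transition state of the hydrogen member. Now I put the methyl group on C5 and ask the same thing. At the transition state of the methyl member, O9-C5 and C4-S3 are about equally far along.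

Where do these saddle points stand on the path? The transition state is early in both members. I lay the two members side by side, bond by bond. The two members are about the same in the mean share of their change in bond order that the two forming bonds have made, the share of its change in bond order that C4-S3 has made, the share of its change in bond order that O9-C5 has made and the synchronicity, all at the transition state. I stop there on the bonds.

Where does the step end? The methyl member ends at `CC(C)C1=NO[C@@H](C)S1`, and the hydrogen member ends at `CC(C)C1=NOCS1`. Each product has a five-membered ring as drawn. In the calculation, the reaction energy in electronic energy between the separate, relaxed molecules of the two sides at ωB97M-V/def2-TZVP//B3LYP-D3(BJ)/def2-SVP in the gas phase for the hydrogen member, -50.7 kcal/mol, is lower than that for the methyl member, -49.4 kcal/mol.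

One thing is left: the two barriers at the level of the geometries. The calculation has them as well: the barrier in electronic energy above the separated molecules at B3LYP-D3(BJ)/def2-SVP in the gas phase for the methyl member, -2.2 kcal/mol, is higher than that for the hydrogen member, -3.7 kcal/mol.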